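All that the forecaster could see in this case were the structures, the bonds that change, the level, the medium and the question put; the energies and geometries of the calculation could not be seen. A discussion of the case therefore begins where that view began, with the drawn molecules.

The reactant is `[CH2:7]=[CH:4]C(=[OH+])[C:5](=[CH2:3])C(F)F`, a cation with a hydroxyl group on its central carbon. That carbon carries two arms. One arm is a vinyl unit made of C4 and the methylene end C7. The other runs through C5, which bears the difluoromethyl group, to the methylene end C3. The product is `OC1=[C:5](C(F)F)[CH2:3][CH2:7][CH+:4]1`, and as drawn it holds a five-membered ring. The formal charge, drawn on oxygen in the reactant, is drawn on C4 in the product. The difluoromethyl group stays on C5 from one side to the other. In this step C7-C3 forms as a new bond, C7-C4 drops to a single bond, C5-C3 drops to a single bond, the carbon-oxygen bond drops to a single bond, and the bond from the central carbon to C5 rises to a double bond. No bond breaks. The drawings give neither the height of the step nor the place of its saddle point along the path.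

The forecaster reasoned that the open cation would act as one charged chain over C7, C4, the central carbon, C5 and C3. The forecaster inferred that the step would be an electrocyclization closing the two ends of that chain. It reasoned that the two methylene ends would twist as they approached. The main cost was expected to be the loss of conjugation between the two vinyl arms at a nonplanar transition state. The forecaster judged that the difluoromethyl group on C5 would penalize the open and the closed cation alike. The forecaster argued that the closed cation should feel that penalty slightly more, and that the barrier should sit slightly above that of a bare protonated divinyl ketone. For the geometry the forecaster expected the forming bond to lie roughly midway. It thought the ring would be partly closed and the two ends partly pyramidalized. It reasoned that the transition state would look neither like the reactant nor like the product. The forecaster concluded with one value for the barrier, one value for the forming distance C7-C3 and a central transition state.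

Two questions of energy come next: the balance of the two sides and the height of the climb between them. Barriers are counted from the reactant at its lowest located minimum; unless something else is named they are given in electronic energy, in the gas phase, at ωB97M-V/def2-TZVP//B3LYP-D3(BJ)/def2-SVP. For the balance of the step the calculation finds a reaction energy of -3.9 kcal/mol in electronic energy between the separate, relaxed molecules of the two sides at ωB97M-V/def2-TZVP//B3LYP-D3(BJ)/def2-SVP in the gas phase. As for the course of the climb, the path has a single stage. With the saddle point and the minima on both sides kept as optimised at B3LYP-D3(BJ)/def2-SVP, the barrier in electronic energy above the reactant at its lowest located minimum in the gas phase comes to 21.1 kcal/mol at B3LYP-D3(BJ)/def2-SVP, 20.9 kcal/mol at B3LYP-D3(BJ)/6-31G(d), 21.5 kcal/mol at M06-2X/6-31G(d), 18.4 kcal/mol at PBE0-D3(BJ)/def2-SVP and 20.0 kcal/mol at ωB97M-V/def2-TZVP. The blind forecast of 17.0 kcal/mol for the barrier in electronic energy above the reactant at its lowest located minimum at ωB97M-V/def2-TZVP//B3LYP-D3(BJ)/def2-SVP in the gas phase lies 3.0 kcal/mol under the calculated value.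

The calculation also treats the step in continuum media. Going from the gas phase to a conductor-like polarizable continuum model of toluene at B3LYP-D3(BJ)/def2-SVP, in electronic energy, lowers the barrier, counted from the reactant at its lowest located minimum, by 1.8 kcal/mol, and going from the gas phase to the SMD (solvation model based on density) continuum model of toluene at B3LYP-D3(BJ)/def2-SVP, in electronic energy, lowers the barrier, counted from the reactant at its lowest located minimum, by 2.8 kcal/mol. Going from the gas phase to a conductor-like polarizable continuum model of acetonitrile at B3LYP-D3(BJ)/def2-SVP, in electronic energy, lowers the barrier, counted from the reactant at its lowest located minimum, by 3.1 kcal/mol, and going from the gas phase to the SMD (solvation model based on density) continuum model of acetonitrile at B3LYP-D3(BJ)/def2-SVP, in electronic energy, lowers the barrier, counted from the reactant at its lowest located minimum, by 4.8 kcal/mol.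

The geometry of the new bond is the next matter. Two lengths frame it in the optimised structures: C7-C3 measuring 1.53 Å at the product end of the path and C7-C3 measuring 2.07 Å at the transition state. The forecast of 2.15 Å for C7-C3 is 0.08 Å longer than the calculated value and counts as a hit.

How far have the electrons of the chain moved, and how far have the bonds come? The bond orders are of Wiberg's kind, in the IAO basis and the charges are IAO charges, at B3LYP-D3(BJ)/def2-SVP. At one methylene end the computed charges are -0.13 e on C7 at the reactant end of the path and -0.17 e on C7 at the transition state. At the other end they are -0.16 e on C3 at the reactant end of the path and -0.18 e on C3 at the transition state. The saddle point carries a C7-C3 bond order of 0.46, a C7-C4 bond order of 1.44 and a C5-C3 bond order of 1.42. C7-C3 has made 44% of its change in bond order. As to the place of the saddle point along the path, the blind forecast that the transition state would be central holds: the saddle point is central.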